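What does "the barrier" of this step actually mean, when one saddle point can be quoted with so many different numbers?

Let us begin with what sits on the reacting atoms in `[CH2:5]=[S+:9][O-:6].C[C:7]#[C:1]c1cccc(C#N)c1>>C[C:7]1=[C:1](c2cccc(C#N)c2)[CH2:5][S:9][O:6]1`. C7 carries a methyl group, and C1 carries a benzene ring with a cyano group in the meta position. C5 is a methylene end joined to S9, and S9 also bears O6. Two bonds form, C5-C1 and O6-C7. C5-S9 drops to a single bond. C1-C7 is drawn triple on the left and double on the right. The product holds a ring of five atoms: C1, C7, O6, S9 and C5.

The step drawn here, read from left to right, is a 1,3-dipolar cycloaddition of a sulfine (a thiocarbonyl oxide) to an alkyne.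

What would one expect from the drawing alone? The forecaster reasoned that the cyano group would pull density out of the triple bond. It expected this to suit attack by the carbon end of the sulfine at C1, mistaking C1 for the more electrophilic alkyne carbon, which under such a pull is the far one, C7. The forecaster argued that bending the alkyne at both carbons would cost energy. For the reaction energy, the forecaster reasoned that losing a triple bond and gaining two sigma bonds would pay. It expected the weak sulfur-oxygen single bond of the product to limit that gain. It also thought that consuming a poorly stabilised dipole would add to the gain.

Now we need a convention: barriers are counted from the separated molecules; unless something else is named they are given in electronic energy, in the gas phase, at ωB97M-V/def2-TZVP//B3LYP-D3(BJ)/def2-SVP. On that footing the calculation arrives at a barrier of 22.6 kcal/mol in electronic energy above the separated molecules at ωB97M-V/def2-TZVP//B3LYP-D3(BJ)/def2-SVP in the gas phase. On the height of this saddle point, the blind forecast of 19.0 kcal/mol for the barrier in electronic energy above the separated molecules at ωB97M-V/def2-TZVP//B3LYP-D3(BJ)/def2-SVP in the gas phase lies 3.6 kcal/mol under the calculated value.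

That is one number of several, so let us walk through the kinds of energy. Zero-point energy comes next, with a barrier of 23.7 kcal/mol in electronic energy with zero-point energy above the separated molecules at ωB97M-V/def2-TZVP//B3LYP-D3(BJ)/def2-SVP in the gas phase. Enthalpy then brings a barrier of 23.1 kcal/mol in enthalpy above the separated molecules at ωB97M-V/def2-TZVP//B3LYP-D3(BJ)/def2-SVP in the gas phase. Free energy is the next kind, and here the saddle point stands at a barrier of 36.2 kcal/mol in free energy (harmonic, 1 atm) above the separated molecules at ωB97M-V/def2-TZVP//B3LYP-D3(BJ)/def2-SVP in the gas phase. Grimme's handling of the low modes yields a barrier of 36.8 kcal/mol in free energy (low modes after Grimme, 1 atm) above the separated molecules at ωB97M-V/def2-TZVP//B3LYP-D3(BJ)/def2-SVP in the gas phase.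

The standard state of a free energy for dissolved molecules is a fixed reference concentration of each species, the molar one, in place of a fixed pressure. On that molar footing the harmonic treatment gives a barrier of 34.3 kcal/mol in free energy (harmonic, 1 M) above the separated molecules at ωB97M-V/def2-TZVP//B3LYP-D3(BJ)/def2-SVP in the gas phase. Grimme's low modes on the same footing give a barrier of 34.9 kcal/mol in free energy (low modes after Grimme, 1 M) above the separated molecules at ωB97M-V/def2-TZVP//B3LYP-D3(BJ)/def2-SVP in the gas phase.

Then there is the question of where the count starts. The calculation also has a barrier of 27.6 kcal/mol in electronic energy above the complex of the two partners at ωB97M-V/def2-TZVP//B3LYP-D3(BJ)/def2-SVP in the gas phase. The same zero in free energy carries a barrier of 30.3 kcal/mol in free energy (harmonic, 1 atm) above the complex of the two partners at ωB97M-V/def2-TZVP//B3LYP-D3(BJ)/def2-SVP in the gas phase. Counted from the complex of the two partners the barrier in electronic energy at B3LYP-D3(BJ)/def2-SVP in the gas phase is 8.2 kcal/mol higher than counted from the separated molecules. Keep basis-set superposition in mind: with a double-zeta basis, partners that sit close use each other's basis functions, so the complex and the saddle point both come out a few kcal/mol too low relative to the separated molecules.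

Last, let us see where the step leads. The separated molecules show a reaction energy of -51.3 kcal/mol in electronic energy between the separate, relaxed molecules of the two sides at ωB97M-V/def2-TZVP//B3LYP-D3(BJ)/def2-SVP in the gas phase. The blind forecast of -38.0 kcal/mol for the reaction energy in electronic energy between the separate, relaxed molecules of the two sides at ωB97M-V/def2-TZVP//B3LYP-D3(BJ)/def2-SVP in the gas phase lies 13.3 kcal/mol over the calculated value. The path itself shows a reaction energy of -46.4 kcal/mol in electronic energy between the minima at the two ends of the path at ωB97M-V/def2-TZVP//B3LYP-D3(BJ)/def2-SVP in the gas phase.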